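`OC(c1cn(c2c(cc(c([N:2]3[CH2:6][CH2:5][N:3]([CH2:8][CH2:4]3)[c:7]3nccc[cH:1]3)c2OC)N)c1=O)C)=O`

The ring C6-C5-N3-C8-C4-N2 is what moves, to answer your question, and here it is in its molecule: `OC(c1cn(c2c(cc(c([N:2]3[CH2:6][CH2:5][N:3]([CH2:8][CH2:4]3)[c:7]3nccc[cH:1]3)c2OC)N)c1=O)C)=O`. No bond forms or breaks: this is a piperazine ring passing out of its chair. Its nitrogens stand opposite each other, with N2 flanked by C4 and C6, and N3 flanked by C5 and C8. N2 is bonded to the benzene half of a quinolone, on a carbon that has a methoxy-bearing carbon on one side and an amino-bearing carbon on the other. That core also carries a carboxylic acid and a methyl on its ring nitrogen. N3 is bonded to C7 of a pyridine ring, and C7 sits between the pyridine nitrogen and C1. Behind both geometries and energies stands a neural network potential named OrbMol v2. The drawing leaves several things open. What shape does the ring reach when it leaves the chair? How far does it pucker along the way? Does N3 stay pyramidal or go flat, and does the pyridine ring stay lined up with it? What does the step cost in energy, each way? Take the ring's shape first. A chair lies at the start and a boat-like form at the end. The ring's puckering amplitude goes from 0.56 Å in the chair to 0.62 Å in the transition state and to 0.74 Å in the boat-like form. Now turn to N3. The sum of the three bond angles at N3 moves from about 350° through 359° in the transition state to about 360°. The potential approximates ωB97M-V in def2-TZVPD. At the transition state the twist about N3-C7 (zero when flat) comes to about 5°. Energies come last. Values are gas-phase electronic energy, counted from the starting form. The ring passes over a barrier of 6.3 kcal/mol. One initial conformer underlies the barrier. The step ends 3.9 kcal/mol above its start, leaving 2.4 kcal/mol for the reverse step. The step stops before the inverted chair, which was not calculated.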